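Student: If I read a barrier for this ring closure somewhere, how far does the number depend on the level it was obtained at?

Tutor: Let us begin with the molecule itself, `C/[CH:2]=[C:4](C)\[C:7](O)=[CH:9]/O`. It is a chain of four reacting carbons, C2, C4, C7 and C9. C2 carries a methyl group and a hydrogen. C4 carries a methyl group. C7 carries a hydroxyl group, and C9 carries a hydroxyl group and a hydrogen. As drawn, C4-C2 and C7-C9 are double bonds, and C7-C4 is the single bond that joins them.

Now look at the product, `C[C@H:2]1[C:4](C)=[C:7](O)[C@@H:9]1O`. The two chain ends have been joined: C9-C2 forms. C7-C9 drops to a single bond, and C4-C2 drops to a single bond as well. C7-C4 rises to a double bond. The drawn product is a carbocycle of four members with one double bond inside it, and both C2 and C9 have become stereocentres, each still holding its hydrogen and its substituent.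

At the saddle point the reacting atoms form a ring of four atoms. The saddle point and the minima on both sides of it were optimised at one level, and each of the others is a single point on those structures. Before any energy, the convention: the level is B3LYP-D3(BJ)/def2-SVP in the gas phase and the energies are given in electronic energy, unless something else is named; a barrier is counted from the minimum at the reactant end of the path.

How high is the climb to that saddle point, and what does closing the ring cost from one minimum to the other? For the climb the optimisation yields a barrier of 49.5 kcal/mol in electronic energy above the minimum at the reactant end of the path at B3LYP-D3(BJ)/def2-SVP in the gas phase. Across the step there is a reaction energy in electronic energy between the minima at the two ends of the path at B3LYP-D3(BJ)/def2-SVP in the gas phase that comes to 5.2 kcal/mol.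

What happens to these values when only the energy evaluation is changed? Take the closest relative by name to begin with. Its single points give a barrier of 49.2 kcal/mol in electronic energy above the minimum at the reactant end of the path at B3LYP/def2-SVP//B3LYP-D3(BJ)/def2-SVP in the gas phase, and in electronic energy in the gas phase, the change from B3LYP-D3(BJ)/def2-SVP to B3LYP/def2-SVP//B3LYP-D3(BJ)/def2-SVP moves the barrier, counted from the minimum at the reactant end of the path, by 0.2 kcal/mol, which counts as about the same. For the step as a whole it has a reaction energy in electronic energy between the minima at the two ends of the path at B3LYP/def2-SVP//B3LYP-D3(BJ)/def2-SVP in the gas phase that comes to 4.1 kcal/mol.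

Next come the two levels with the other basis set. One of them yields a barrier of 53.8 kcal/mol in electronic energy above the minimum at the reactant end of the path at M06-2X/def2-TZVP//B3LYP-D3(BJ)/def2-SVP in the gas phase. Set against the starting value, in electronic energy in the gas phase, the change from B3LYP-D3(BJ)/def2-SVP to M06-2X/def2-TZVP//B3LYP-D3(BJ)/def2-SVP raises the barrier, counted from the minimum at the reactant end of the path, by 4.3 kcal/mol. Between the two minima this level finds a reaction energy in electronic energy between the minima at the two ends of the path at M06-2X/def2-TZVP//B3LYP-D3(BJ)/def2-SVP in the gas phase that comes to 3.8 kcal/mol.

The remaining level returns a barrier of 51.8 kcal/mol in electronic energy above the minimum at the reactant end of the path at ωB97M-V/def2-TZVP//B3LYP-D3(BJ)/def2-SVP in the gas phase, along with a reaction energy in electronic energy between the minima at the two ends of the path at ωB97M-V/def2-TZVP//B3LYP-D3(BJ)/def2-SVP in the gas phase that comes to 1.6 kcal/mol. As for your question about the barrier, in electronic energy in the gas phase, the change from B3LYP-D3(BJ)/def2-SVP to ωB97M-V/def2-TZVP//B3LYP-D3(BJ)/def2-SVP raises the barrier, counted from the minimum at the reactant end of the path, by 2.3 kcal/mol.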